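`CC(C)=[C:2]1[O:9][C:6](=O)[C@H:7]1c1ncco1`

The bonds to track in this step are C7-C2, C6-O9, C7-C6 and O9-C2: `CC(C)=[C:2]1[O:9][C:6](=O)[C@H:7]1c1ncco1>>CC(C)=[C:2]=[O:9].O=[C:6]=[CH:7]c1ncco1`. The step drawn here, read from left to right, is a [2+2] cycloreversion of a 4-alkylidene beta-lactone to two ketenes.

The reactant is built on a four-membered ring of C2, O9, C6 and C7, with one oxygen and three carbons. C6 is the lactone carbonyl carbon: it carries an exocyclic oxygen by a double bond and is bonded to the ring oxygen O9 and to C7. C2 is bonded to O9 and C7 and carries an exocyclic double bond to a carbon bearing two methyl groups. C7 is the one stereocentre of the molecule. Besides C2 and C6 it bears a hydrogen and an oxazole ring, attached through the oxazole carbon that stands between the nitrogen and the oxygen of that ring.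

Two ring bonds break, and they share no atom: C7-C2 and C6-O9. The other two ring bonds stay, and each rises to a double bond: C7-C6 and O9-C2. No bond forms between atoms that are unbonded in the reactant. One molecule gives two.

The products are two ketenes. In dimethylketene, C2 holds O9 by a double bond and keeps its double bond to the carbon with the two methyl groups. In the other ketene, C6 keeps its exocyclic oxygen and holds C7 by a double bond, and C7 bears the hydrogen and the oxazole ring and is no stereocentre now. The former ring oxygen O9 is thus the oxygen of dimethylketene. The oxazole ring is drawn the same on both sides.

Both barriers count from the reactant at its lowest located minimum, at B3LYP-D3(BJ)/def2-SVP in the gas phase, with geometries and harmonic frequencies of that level; in this class one molecule passes through the saddle point. The energy that vibrations keep at absolute zero, the zero-point energy, differs between starting point and saddle point: that difference is added. This reaction's barrier: 55.4 kcal/mol in electronic energy, 52.3 kcal/mol with zero-point energy; the correction is -3.1 kcal/mol. Four in five of 55 counted reactions of the class show a correction from -3.1 kcal/mol to -2.6 kcal/mol, median -2.8 kcal/mol. Taking 2.8 kcal/mol off the electronic barrier of each of these reactions gave the one with zero-point energy to within 0.3 kcal/mol in at least four cases in five: the margin to keep. Here: 52.6 kcal/mol with the median correction, 52.3 kcal/mol by the calculation: 0.3 kcal/mol apart, inside the margin.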